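`[CH2:7]=[NH+:1][CH2-:3].C[C:9]#[C:2]c1c(F)c(F)c(F)c(F)c1F`

I look at the groups on the reacting atoms. On the alkyne, C9 carries a methyl group and its neighbour C2 carries a pentafluorophenyl ring. On the other partner, N1 bears a hydrogen and the positive charge. It stands between two methylene ends, C7 and C3. C7 is double-bonded to N1, and C3 bears the negative charge. The step as drawn is `[CH2:7]=[NH+:1][CH2-:3].C[C:9]#[C:2]c1c(F)c(F)c(F)c(F)c1F>>C[C:9]1=[C:2](c2c(F)c(F)c(F)c(F)c2F)[CH2:3][NH:1][CH2:7]1`.

The step drawn here, read from left to right, is a 1,3-dipolar cycloaddition of an azomethine ylide to an alkyne.

Two bonds form: C7-C9 and C3-C2. C7-N1 drops to a single bond. C9-C2 is drawn triple on the left and double on the right. The product holds a five-membered ring.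

Now I ask about the climb. How high is it? Which kind of energy am I quoting? How far does each choice shift the number?

I fix my starting convention. Unless something else is named, barriers are counted from the complex of the two partners and given in electronic energy, in the gas phase, at ωB97M-V/def2-TZVP//B3LYP-D3(BJ)/def2-SVP. The calculation gives a 4.3 kcal/mol barrier in electronic energy above the complex of the two partners at ωB97M-V/def2-TZVP//B3LYP-D3(BJ)/def2-SVP in the gas phase.

I add the zero-point energy and arrive at a 5.0 kcal/mol barrier in electronic energy with zero-point energy above the complex of the two partners at ωB97M-V/def2-TZVP//B3LYP-D3(BJ)/def2-SVP in the gas phase. I move on to enthalpy, where I have a 4.0 kcal/mol barrier in enthalpy above the complex of the two partners at ωB97M-V/def2-TZVP//B3LYP-D3(BJ)/def2-SVP in the gas phase. Free energy is my next stop, and the harmonic treatment brings a 7.2 kcal/mol barrier in free energy (harmonic, 1 atm) above the complex of the two partners at ωB97M-V/def2-TZVP//B3LYP-D3(BJ)/def2-SVP in the gas phase.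

The treatment of low modes after Grimme places each vibration's entropy between that of a harmonic oscillator and that of a free rotor, closer to the rotor the softer the vibration, while zero-point energy and enthalpy stay harmonic. With that treatment I write down a 6.4 kcal/mol barrier in free energy (low modes after Grimme, 1 atm) above the complex of the two partners at ωB97M-V/def2-TZVP//B3LYP-D3(BJ)/def2-SVP in the gas phase.

I switch the standard state. The harmonic treatment now stands at a 7.2 kcal/mol barrier in free energy (harmonic, 1 M) above the complex of the two partners at ωB97M-V/def2-TZVP//B3LYP-D3(BJ)/def2-SVP in the gas phase. The treatment of low modes stands at a 6.4 kcal/mol barrier in free energy (low modes after Grimme, 1 M) above the complex of the two partners at ωB97M-V/def2-TZVP//B3LYP-D3(BJ)/def2-SVP in the gas phase.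

I go back to electronic energy and change the level. Keeping the structures of the saddle point and of the minima on both sides as B3LYP-D3(BJ)/def2-SVP gave them, the barrier in electronic energy above the complex of the two partners in the gas phase is 3.1 kcal/mol at B3LYP-D3(BJ)/def2-SVP, 3.0 kcal/mol at M06-2X/6-31G(d), 2.4 kcal/mol at PBE0-D3(BJ)/def2-TZVP, 4.5 kcal/mol at ωB97X-D/def2-SVP and 4.3 kcal/mol at ωB97M-V/def2-TZVP.

I compare each with the level of the geometry, one at a time. Going from B3LYP-D3(BJ)/def2-SVP to M06-2X/6-31G(d)//B3LYP-D3(BJ)/def2-SVP, in electronic energy in the gas phase, moves the barrier, counted from the complex of the two partners, by 0.1 kcal/mol: the two values count as about the same. Going from B3LYP-D3(BJ)/def2-SVP to PBE0-D3(BJ)/def2-TZVP//B3LYP-D3(BJ)/def2-SVP, in electronic energy in the gas phase, moves the barrier, counted from the complex of the two partners, by 0.7 kcal/mol: the two values count as about the same. Going from B3LYP-D3(BJ)/def2-SVP to ωB97X-D/def2-SVP//B3LYP-D3(BJ)/def2-SVP, in electronic energy in the gas phase, raises the barrier, counted from the complex of the two partners, by 1.4 kcal/mol.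

The medium comes last, and I take the polar solvent's two models in turn. Going from the gas phase to a conductor-like polarizable continuum model of acetonitrile at B3LYP-D3(BJ)/def2-SVP, in electronic energy, moves the barrier, counted from the complex of the two partners, by 0.2 kcal/mol: the two values count as about the same. Going from the gas phase to the SMD (solvation model based on density) continuum model of acetonitrile at B3LYP-D3(BJ)/def2-SVP, in electronic energy, moves the barrier, counted from the complex of the two partners, by 0.2 kcal/mol: the two values count as about the same. I turn to the second solvent. Going from the gas phase to a conductor-like polarizable continuum model of toluene at B3LYP-D3(BJ)/def2-SVP, in electronic energy, moves the barrier, counted from the complex of the two partners, by 0.1 kcal/mol: the two values count as about the same. Going from the gas phase to the SMD (solvation model based on density) continuum model of toluene at B3LYP-D3(BJ)/def2-SVP, in electronic energy, moves the barrier, counted from the complex of the two partners, by 0.0 kcal/mol: the two values count as about the same.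

Where does the step lead? The path ends with a reaction energy of -76.0 kcal/mol in electronic energy between the minima at the two ends of the path at B3LYP-D3(BJ)/def2-SVP in the gas phase. The same path shows a reaction energy of -83.1 kcal/mol in electronic energy between the minima at the two ends of the path at ωB97M-V/def2-TZVP//B3LYP-D3(BJ)/def2-SVP in the gas phase.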